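`C/[CH:9]=[C:5](\C)C[N:1]=[C:6]=N`

Which bonds between C9, C5, N1 and C6 have to be made, and which broken, in `C/[CH:9]=[C:5](\C)C[N:1]=[C:6]=N>>[H]/N=[C:6]1/[N:1]2C[C:5]2(C)[CH:9]1C`? Sorted by what happens to the bonds, this step stands with steps that start from one molecule, from a public data set, recomputed at one level, in which likewise a carbon-carbon bond forms, a carbon-nitrogen bond forms, a carbon-carbon double bond becomes a single bond and a carbon-nitrogen double bond becomes a single bond. Of a structure only the changing bonds, and which of them have an atom in common, decide on membership; 9 non-hydrogen atoms is the largest member's size. Now read the reactant with me. You have one open-chain molecule, a carbodiimide tied through a methylene group to a carbon-carbon double bond. What sits at the reacting atoms? C9 carries a methyl group and one hydrogen; C5, its partner in the double bond, carries a second methyl group and the methylene group. That methylene group is bonded to N1, and N1 is double-bonded to C6, the central carbon of the carbodiimide. C6 has its second double bond to a terminal nitrogen that bears one hydrogen. So what changes? Two bonds form, C9-C6 and C5-N1, while C5-C9 drops to a single bond and N1-C6 drops to a single bond. At the saddle point the reacting atoms form a ring of four atoms. And what is new in the product? You get a four-membered ring of N1, C5, C9 and C6, sharing the C5-N1 bond with a three-membered ring that holds the methylene carbon. N1 now bears three single bonds, C5 and C9 are saturated ring carbons, and C6 is left with an imine double bond to the terminal nitrogen. The two barriers told here count from the minimum at the reactant end of the path; in this class one molecule passes through the saddle point; all at B3LYP-D3(BJ)/def2-SVP in the gas phase, the geometries and harmonic frequencies too. To the electronic barrier is added the change in zero-point energy, the energy that a molecule's vibrations keep even at absolute zero. This step's barrier goes from 50.0 kcal/mol in electronic energy to 49.5 kcal/mol with zero-point energy: by -0.5 kcal/mol. 77 of this class's steps give a median correction of -1.9 kcal/mol; their middle four fifths span -2.8 kcal/mol to -0.5 kcal/mol; the step told here lies at the upper end of that range. A margin of 1.4 kcal/mol around the electronic barrier less 1.9 kcal/mol took in at least four in five of these steps: keep it for a further step. On this step the rule predicts 48.1 kcal/mol, the calculation finds 49.5 kcal/mol, 1.4 kcal/mol away, inside the margin.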